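Which groups sit at the reacting atoms of this step? The reaction as drawn is `[N-:5]=[N+:6]=[O:4].Clc1ccccc1C[C:1]#[CH:9]>>Clc1ccccc1C[c:1]1[n:5][n:6][o:4][cH:9]1`.

The step drawn here, read from left to right, is a 1,3-dipolar cycloaddition of nitrous oxide to an alkyne.

What stands on the left? There are two separate molecules. Nitrous oxide, `[N-:5]=[N+:6]=[O:4]`, is a chain of three atoms, N5, N6 and O4, joined by two double bonds as drawn, with a formal negative charge on the end atom N5 and a formal positive charge on the central atom N6. The alkyne, `Clc1ccccc1C[C:1]#[CH:9]`, has its triple bond C9-C1 at the end of a carbon chain. C9 is the terminal carbon and carries one hydrogen. C1 carries a methylene group, which links it to a benzene ring; a chlorine sits on the ring carbon next to the one bearing that methylene.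

What stands on the right? There is one molecule, `Clc1ccccc1C[c:1]1[n:5][n:6][o:4][cH:9]1`, with a five-membered ring of C1, N5, N6, O4 and C9, and with no formal charges drawn.

Which bonds are new? Two bonds form: O4-C9 joins the oxygen end of nitrous oxide to the terminal carbon, and N5-C1 joins its nitrogen end to the carbon that bears the methylene group.

Which bonds are gone? No bond is lost outright. O4-N6 drops to a single bond, and C9-C1, drawn triple in the alkyne, becomes a bond of the ring.

The two reaction energies told here are taken between the separate, relaxed molecules of the two sides, as the product side's energy less the reactant side's; geometries, harmonic frequencies and energies are all computed at B3LYP-D3(BJ)/def2-SVP in the gas phase; in this class two molecules become one; each species counts as an ideal gas at 1 atm, 298.15 K. For this step the calculation gives a reaction energy of -45.4 kcal/mol in electronic energy and of -30.6 kcal/mol in free energy: its correction is +14.8 kcal/mol. +12.2 kcal/mol is the entropy term by itself: two freely moving molecules have become one, which trades translation and rotation for vibration; the remaining +2.6 kcal/mol of the correction comes from zero-point energy and thermal enthalpy.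

For the 22,021 computed steps of whatever class in which two molecules become one, the largest with 28 non-hydrogen atoms, the middle one of the corrections is +18.1 kcal/mol; four in five stay between +16.1 kcal/mol and +19.7 kcal/mol; for a step whose class is not counted, that gives: electronic reaction energy plus 18.1 kcal/mol, margin 2.0 kcal/mol. That count is mostly of cycloadditions, though, and a whole class of any kind can lie outside its margin, often at about 15 kcal/mol. Set apart as this class, 56 counted steps show a median correction of +15.6 kcal/mol, with +14.5 kcal/mol to +16.6 kcal/mol for four in five; this step's own correction lies inside that range. With the class known, add 15.6 kcal/mol to a further step's electronic reaction energy to get the one in free energy, with a margin of 1.1 kcal/mol (how far that range reaches from its median); the two margins come from how far the corrections scatter; the error of the level itself is in neither.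

For this step the coarser estimate is -27.3 kcal/mol, the computed value -30.6 kcal/mol: 3.3 kcal/mol away, outside the coarser rule's margin of 2.0 kcal/mol. With the class's median instead, -45.4 kcal/mol plus 15.6 kcal/mol makes -29.8 kcal/mol, 0.8 kcal/mol away from the computed -30.6 kcal/mol, inside the class's margin of 1.1 kcal/mol; the nearer estimate is the class's.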